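Start with the groups on the reacting atoms in `CC(C)(C)[C:4]#[N+:6][N-:2]C.CO[CH:3]=[CH2:1]>>CO[C@@H:3]1[N:2](C)[N:6]=[C:4](C(C)(C)C)[CH2:1]1`: a tert-butyl group sits on C4, a methyl group on N2, a methoxy group and one hydrogen on C3, and C1 is a methylene end.

The step drawn here, read from left to right, is a 1,3-dipolar cycloaddition of a nitrile imine to an alkene.

The left side holds two molecules. The nitrile imine `C[N-:2][N+:6]#[C:4]C(C)(C)C` offers a chain of three atoms, C4, N6 and N2, with a triple bond from C4 to N6, a formal plus charge on N6 and a formal minus charge on N2. The alkene `[CH2:1]=[CH:3]OC` is methyl vinyl ether, with its double bond between C1 and C3. The right side holds one molecule, `CO[C@H:3]1[CH2:1][C:4](C(C)(C)C)=[N:6][N:2]1C`, with a ring of five atoms: C1, C3, N2, N6 and C4 in turn. Two new bonds stand on the product side: C4-C1 forms at one end of the chain, and N2-C3 forms at the other. No pair of atoms comes apart. C1-C3 drops to a single bond, and the link between C4 and N6 is drawn double in the product. The product is drawn with no formal charges. One mirror-image form of it is drawn, with C3 as its stereocentre.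

Electronic energies in the gas phase are used throughout; reaction energies are differences between the separate, relaxed molecules of the two sides; both levels are run on one set of geometries, from B3LYP-D3(BJ)/def2-SVP. At B3LYP/def2-SVP this step's reaction energy is -56.3 kcal/mol; at B3LYP-D3(BJ)/def2-SVP it is -65.7 kcal/mol: the reaction energy shifts by -9.4 kcal/mol. For this class (323 counted steps), the median shift is -7.1 kcal/mol, with eight of ten between -9.2 kcal/mol and -5.6 kcal/mol; among those counted, this step lies under that span. For a further step of this class, take 7.1 kcal/mol off the value at B3LYP/def2-SVP, and the result estimates its reaction energy at B3LYP-D3(BJ)/def2-SVP; the margin is 2.1 kcal/mol, as far as that span reaches from the median; such a margin covers the move from one level to the other and says nothing of the error left at the second. On this step: -56.3 kcal/mol less 7.1 kcal/mol gives -63.4 kcal/mol; the value computed at B3LYP-D3(BJ)/def2-SVP is -65.7 kcal/mol; 2.3 kcal/mol apart, outside the margin.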